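What is the barrier of the step below in two kinds of calculation, where does the difference stand among the steps of its class, and what is to be allowed for on a next step of that class? In `C[C:2]1=[N:3][C:5](=O)[CH:9]=N1>>C[C:2]1([N:3]=[C:5]=O)N=[CH:9]1`, a methyl group sits on C2, a carbonyl oxygen sits on C5, and one hydrogen sits on C9. Steps of two public data sets, computed anew, with the same pattern of forming, breaking and order-changing bonds between the same elements make up its class. The reactant is a five-membered ring, read round as C2, N3, C5, C9 and an unlabelled nitrogen. C2 is joined to N3 by a double bond and to the unlabelled nitrogen by a single bond. N3 is joined to C5 by a single bond. C5 is the carbonyl carbon, and its ring neighbours are N3 and C9. C9 is joined to the unlabelled nitrogen by a double bond. As drawn, the molecule is neutral and no atom bears a formal charge. The step is a rearrangement of one molecule, with the same atoms on both sides. C2-C9 forms, a new bond between the two carbons that flank the unlabelled nitrogen. C5-C9 breaks. C5-N3 rises to a double bond. C2-N3 drops to a single bond. At the saddle point the reacting atoms C2, N3, C5 and C9 form a ring of four atoms. New in the product `C[C:2]1([N:3]=[C:5]=O)[CH:9]=N1` is a three-membered ring of C2, C9 and the unlabelled nitrogen. C2 now bears the methyl group and, through N3, an isocyanate group, in which C5 has double bonds to N3 and to the oxygen. On geometries from B3LYP-D3(BJ)/def2-SVP throughout: electronic energies in the gas phase, with barriers from the minimum at the reactant end of the path. Between M06-2X/def2-TZVP and ωB97M-V/def2-TZVP this step's barrier moves by 0.0 kcal/mol: from 69.8 kcal/mol to 69.8 kcal/mol. That move has a median of +0.7 kcal/mol in its class (135 steps computed alike) and runs from -1.7 kcal/mol to +2.5 kcal/mol in eight of ten: this step lies inside that span. What to allow for on a next step of this class computed alike: 2.4 kcal/mol around the barrier at M06-2X/def2-TZVP with the class's median added, as in eight of ten or more of these steps. On this step itself 69.8 kcal/mol with the median added gives 70.5 kcal/mol, 0.7 kcal/mol from the 69.8 kcal/mol at ωB97M-V/def2-TZVP: within that allowance; with nothing added the two barriers lie 0.0 kcal/mol apart; this step is one of the 135 steps counted.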